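Which groups sit at the reacting atoms can be read from the drawing itself: `C[C:9]#[N+:3][CH2-:8].C[C:1]#[C:2]c1cccc([N+](=O)[O-])c1>>C[C:9]1=[N:3][CH2:8][C:2](c2cccc([N+](=O)[O-])c2)=[C:1]1C`. The step drawn here, read from left to right, is a 1,3-dipolar cycloaddition of a nitrile ylide to an alkyne. The nitrile ylide is `[CH2-:8][N+:3]#[C:9]C`, and its reacting atoms are C9, N3 and C8. C9 carries a methyl group and is joined by a triple bond to N3, which bears a formal positive charge. N3 is joined by a single bond to C8, a methylene end with a formal negative charge. The alkyne is `C[C:1]#[C:2]c1cccc([N+](=O)[O-])c1`, with its triple bond between C1 and C2. C1 carries a methyl group. C2 carries a phenyl ring, and that ring has a nitro group meta to the point of attachment. The labels pair the ends of the two molecules in one way: the methyl-bearing C9 meets the methyl-bearing C1, and the methylene end C8 meets the aryl-bearing C2. Two bonds form, C9-C1 and C8-C2. New in the product `C[C:9]1=[N:3][CH2:8][C:2](c2cccc([N+](=O)[O-])c2)=[C:1]1C` is a five-membered ring of C9, N3, C8, C2 and C1, closed by these two bonds. C1-C2 stands in that ring as a double bond, and a carbon-nitrogen double bond joins C9 to N3. C8 is now a ring methylene with no formal charge, N3 is a neutral ring nitrogen, and C2 bears the nitrophenyl ring and the new bond to C8. B3LYP-D3(BJ)/def2-SVP for energies, geometries and harmonic frequencies alike, ideal gases at 298.15 K and 1 atm each; in this class two molecules meet at the saddle point, and barriers count from the separated molecules. To the electronic barrier are added the changes in zero-point energy and thermal enthalpy and the entropy term, which is minus the temperature times the change in entropy. This step's barrier is 5.0 kcal/mol in electronic energy and 17.8 kcal/mol in free energy: a correction of +12.8 kcal/mol. Taken alone the entropy term amounts to +12.3 kcal/mol; joining two freely moving molecules into one unit at the saddle point trades translation and rotation for vibration. Over 167 counted steps of the class: a median correction of +12.6 kcal/mol, +11.6 kcal/mol to +13.7 kcal/mol for four in five; this step's correction lies inside that range. With only the electronic barrier of a further step in hand: add 12.6 kcal/mol, keep 1.1 kcal/mol as margin; at least four of five counted steps lay inside. For this step the sum is 17.6 kcal/mol, the computed barrier 17.8 kcal/mol: a gap of 0.2 kcal/mol, inside the margin.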